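The forecaster pictured a ketene adding to an alkene, with a cyclobutanone as the product it expected. Partner A is `[CH2:8]=[CH:9]C`, which bears C8 and C9, and partner B is `N[CH:7]=[C:2]=O`, which bears C2 and C7. The drawn product shows what must happen: C8 joins C2, C9 joins C7, and a four-membered ring closes that carries the methyl group on C9, the amino group on C7 and the carbonyl oxygen on C2. C9-C7 and C8-C2 are the two new bonds, while C9-C8 and C7-C2 each drop to a single bond. The drawings are silent on the rest: what the climb costs, and how the two new bonds stand at the saddle point.

What can be reasoned from the structures alone? The forecaster reasoned that C2 is the electrophilic site and that partner A should reach it first. It expected C8-C2 to be partly formed at the saddle point, while C9-C7 should stay long. The forecaster concluded that the transition state would be early because the second bond would have barely begun. For the height of the climb, the forecaster judged partner A a weak nucleophile and partner B a tempered electrophile. The amino group on C7 should make partner B a somewhat poorer electrophile than the parent ketene. The forecaster expected a barrier a bit above that of an unactivated parent case.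

Three things now have to be known: how high the saddle point stands, how long the two new bonds are there, and how much of each bond exists. How high, then? A height means something once its reference is named: barriers are counted from the separated molecules; unless something else is named they are given in electronic energy, in the gas phase, at M06-2X/def2-TZVP//B3LYP-D3(BJ)/def2-SVP. Does the answer depend on the method? With the saddle point and the minima on both sides kept as optimised at B3LYP-D3(BJ)/def2-SVP, the barrier in electronic energy above the separated molecules in the gas phase comes to 8.5 kcal/mol at B3LYP-D3(BJ)/def2-SVP, 13.4 kcal/mol at ωB97M-V/def2-TZVP and 12.3 kcal/mol at M06-2X/def2-TZVP. The blind forecast of 28.0 kcal/mol for the barrier in electronic energy above the separated molecules at M06-2X/def2-TZVP//B3LYP-D3(BJ)/def2-SVP in the gas phase was 15.7 kcal/mol too high.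

The next thing to know is where the cost sits, and for that the partners have to be taken one at a time. What does each pay in distortion? The electronic distortion energy of partner B at B3LYP-D3(BJ)/def2-SVP in the gas phase, 20.2 kcal/mol, is larger than that of partner A, 3.3 kcal/mol. Against that stands an electronic interaction energy of -14.9 kcal/mol between the two distorted partners at the transition state at B3LYP-D3(BJ)/def2-SVP in the gas phase.

What of the frontier orbitals of the separated partners, and which occupied level lies nearest which empty one? Partner A has the HOMO of partner A at -7.0 eV at B3LYP-D3(BJ)/def2-SVP and the LUMO of partner A at 0.4 eV at B3LYP-D3(BJ)/def2-SVP. Partner B has the HOMO of partner B at -6.4 eV at B3LYP-D3(BJ)/def2-SVP and the LUMO of partner B at -1.2 eV at B3LYP-D3(BJ)/def2-SVP. The gap from the HOMO of partner A to the LUMO of partner B at B3LYP-D3(BJ)/def2-SVP, 5.8 eV, is smaller than the gap from the HOMO of partner B to the LUMO of partner A at B3LYP-D3(BJ)/def2-SVP, 6.8 eV.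

Does charge pass between the partners, and in which direction? Before that can be answered, the terms need fixing: charges are IAO charges and bond orders are Wiberg bond orders in the IAO basis, at B3LYP-D3(BJ)/def2-SVP. Partner A has given up 0.16 e of charge at the transition state, and partner B has taken up 0.16 e of charge at the transition state.

Now the geometry of the saddle point, one new bond at a time. Begin with C8-C2. The optimised structure has a C8-C2 distance of 2.08 Å at the transition state. The forecast of 1.82 Å for C8-C2 was 0.26 Å too short. For scale, there is a C8-C2 distance of 1.54 Å at the product end of the path.

The other new bond is C9-C7. At the saddle point the calculation has a C9-C7 distance of 2.78 Å at the transition state. The forecast of 2.60 Å for C9-C7 was 0.18 Å too short. The yardstick here is a C9-C7 distance of 1.59 Å at the product end of the path.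

A distance alone leaves open how much bonding exists at that point, and that calls for the bond orders. The new bonds come to C8-C2 with a bond order of 0.32 at the transition state and C9-C7 with a bond order of 0.09. What of the two bonds that were there from the start? The same structure has C9-C8 with a bond order of 1.51 and C7-C2 with a bond order of 1.52. How much of the journey do the new bonds represent? C8-C2 has covered 33% of the way to its product bond order, and C9-C7 has covered 9% of the way to its product bond order. On average the two forming bonds stand at 21% of their change in bond order.

That leaves the position of the saddle point along the path. The blind forecast that the transition state would be early holds: the saddle point is early.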